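Start with what the forecaster could see, and what it could not. You have the same view it had: the reaction as drawn, `C/[N:4]=[C:6](c1ccoc1)/[CH:8]=[CH:3]\[O:9][SiH:1](C)C>>C[N:4](/[C:6](c1ccoc1)=[CH:8]\[CH:3]=[O:9])[SiH:1](C)C`, together with the list of bonds that change, the level and the medium. Not one number of the calculation was in view.

The step drawn here, read from left to right, is a 1,5-shift of a silyl group from oxygen to nitrogen.

Look at the left side. A dimethylsilyl group sits on O9, O9 is bound to C3, a double bond joins C3 and C8, C8 is bound to C6, and a double bond joins C6 and N4. N4 carries a methyl group, and C6 carries a furyl group. On the right side the silyl group sits on N4, a double bond joins C6 and C8, and C3 with O9 makes a formyl group. So N4-Si1 forms and O9-Si1 breaks. C6-C8 and C3-O9 each rise to a double bond, while N4-C6 and C8-C3 each drop to a single bond.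

What can you reason out from that alone? The forecaster pictured a closed ring of Si1, O9, C3, C8, C6 and N4 around a pentacoordinate silicon. It reasoned that silicon would be shared between the departing oxygen and the incoming nitrogen. The forecaster guessed a stretched O9-Si1 and a partly formed N4-Si1 around a slightly asymmetric silicon. The forecaster argued that a silicon-oxygen bond should be stronger than a silicon-nitrogen bond. It reasoned that the conjugated enal in the product would offset that, so the step should be close to thermoneutral. The forecaster concluded that the transition state should be central. It reasoned that bending the chain into a near-planar ring and reorganising the pi system should cost free energy. The forecaster expected that freezing the conformation of the silyl enol ether would add an entropic penalty. The forecaster guessed a barrier from those costs.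

Now to the calculation. Before any energy, you need the convention: what follows is free energy (harmonic, 1 M) at M06-2X/def2-TZVP on geometries from B3LYP-D3(BJ)/def2-SVP in the gas phase wherever nothing else is named, with each barrier counted from the minimum at the reactant end of the path.

How high is the climb from the silyl enol ether to the saddle point? Keeping the structures of the saddle point and of the minima on both sides as B3LYP-D3(BJ)/def2-SVP gave them, the barrier in free energy (harmonic, 1 M) above the minimum at the reactant end of the path in the gas phase is 6.1 kcal/mol at B3LYP-D3(BJ)/def2-SVP, 5.8 kcal/mol at M06-2X/6-31G(d), 7.0 kcal/mol at ωB97X-D/6-311+G(d,p), 6.9 kcal/mol at ωB97X-D/def2-TZVP and 6.7 kcal/mol at M06-2X/def2-TZVP. The blind forecast of 27.0 kcal/mol for the barrier in free energy (harmonic, 1 M) above the minimum at the reactant end of the path at M06-2X/def2-TZVP//B3LYP-D3(BJ)/def2-SVP in the gas phase came out 20.3 kcal/mol too high.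

And the other end of the path? The step carries a reaction energy in free energy (harmonic, 1 M) between the minima at the two ends of the path at M06-2X/def2-TZVP//B3LYP-D3(BJ)/def2-SVP in the gas phase that comes to 3.1 kcal/mol.

Turn now to the two contacts of silicon, and take the oxygen side to begin with. The path starts from O9-Si1 measuring 1.72 Å at the reactant end of the path and reaches O9-Si1 measuring 1.84 Å at the transition state. The forecast of 1.95 Å for O9-Si1 came out 0.11 Å too long, which counts as a hit.

What about the nitrogen side? The saddle point has N4-Si1 measuring 2.07 Å. The forecast of 2.10 Å for N4-Si1 came out 0.03 Å too long, which counts as a hit. The path ends with N4-Si1 measuring 1.84 Å at the product end of the path.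

Next come the electrons, and they need a definition: by bond order is meant the Wiberg bond order in the IAO basis, by charge the IAO charge, at B3LYP-D3(BJ)/def2-SVP. Around silicon, the saddle point holds a bond order of 0.47 for N4-Si1 at the transition state and a bond order of 0.52 for O9-Si1. Along the chain you find a bond order of 1.21 for C6-C8 and a bond order of 1.31 for C3-O9. The remaining two bonds of the chain show a bond order of 1.56 for N4-C6 and a bond order of 1.53 for C8-C3.

Does the charge around silicon shift on the way up? Silicon begins with a charge of 1.13 e on Si1 at the reactant end of the path and arrives at a charge of 1.09 e on Si1 at the transition state. Oxygen begins with a charge of -0.53 e on O9 at the reactant end of the path and arrives at a charge of -0.49 e on O9 at the transition state.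

What is the molecule doing at the top of the climb? The saddle point has a single imaginary frequency of 97i cm-1. N4-Si1 makes up 70% of the stretching of the two forming and breaking bonds in the imaginary mode, and O9-Si1 makes up 30% of the stretching of the two forming and breaking bonds in the imaginary mode.

How far have the two bonds at silicon come? N4-Si1 has covered 56% of the way to its product bond order at the transition state, and O9-Si1 has covered 33% of the way to its product bond order. On average the two forming and breaking bonds stand at 44% of their change in bond order.

That leaves the look of the transition state. The blind forecast that the transition state would be central holds: the saddle point is central.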